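How close can someone get to the transition state of this reaction from the drawn structures alone?

Let us begin with what the forecaster could see, and what it could not. It had the structures, the bonds that change, the level and the medium, and it had no number from the calculation. The reaction as drawn is `C[C:4](=[CH2:8])[C:2](F)=[CH2:7].c1coc([CH:1]=[O:5])n1>>C[C:4]1=[C:2](F)[CH2:7][C@H:1](c2ncco2)[O:5][CH2:8]1`.

As drawn, from left to right, this step is a hetero-Diels-Alder reaction of a diene with a heterodienophile.

Partner A is `[CH2:8]=[C:4](C)[C:2](=[CH2:7])F`, which bears C2, C4, C7 and C8, and partner B is `[O:5]=[CH:1]c1ncco1`, which bears C1 and O5. Read the drawing atom by atom. Fluorine is bonded to C2, a methyl group to C4, and the oxazole ring to C1. Two bonds form, C7-C1 and C8-O5, and they close a six-membered ring made of C1, O5, C8, C4, C2 and C7. C2-C4 rises to a double bond. C7-C2, C4-C8 and C1-O5 each drop to a single bond.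

From these structures the forecaster reasoned that C1 would be the electrophilic end of the carbon-oxygen double bond. It reasoned that the fluorine on C2 would push lone-pair density onto C7. It concluded that C7 would be the natural partner for C1. The forecaster expected C7-C1 to be the shorter of the two forming bonds at the transition state. It argued that O5 would commit to C8 only once charge had begun to build, and it expected C8-O5 to stay the longer contact. The forecaster judged that the transition state would be central on the path. For the barrier, the forecaster thought that an aldehyde would be a sluggish partner. It reasoned that the loss of the carbon-oxygen double bond would weigh against the help from the oxazole ring and from the fluorine and methyl groups. It guessed a value for the barrier on that reasoning.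

Now to the calculation. In it, along the path the bonds change in one stage, and the saddle point has a single imaginary frequency of 534i cm-1. Geometry comes next. The optimised structure has C7-C1 measuring 2.05 Å at the transition state, and the forecast of 2.05 Å for C7-C1 proved exactly right, which counts as a hit. Turning to the carbon-oxygen contact, the same structure has C8-O5 measuring 2.00 Å; the forecast of 2.45 Å for C8-O5 proved 0.45 Å too long. At the other end of the path stand C7-C1 measuring 1.53 Å at the product end of the path and C8-O5 measuring 1.41 Å.

To follow the bonds themselves, a definition is needed. By bond order is meant the Wiberg bond order in the IAO basis, by charge the IAO charge, at B3LYP-D3(BJ)/def2-SVP. Returning to the saddle point, the forming bonds show a C7-C1 bond order of 0.46 at the transition state and a C8-O5 bond order of 0.37. The bonds drawn double in the reactants show a C7-C2 bond order of 1.36, a C4-C8 bond order of 1.44 and a C1-O5 bond order of 1.41. The bond drawn single between the two inner carbons of partner A shows a C2-C4 bond order of 1.35. C7-C1 has made 47% of its change in bond order, and C8-O5 has made 38% of its change in bond order. On average the two forming bonds stand at 43% of their change in bond order, with a synchronicity of 0.90 at the transition state. The blind forecast that the transition state would be central holds: the transition state is central.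

What of the charge on each partner? Partner A has given up 0.25 e of charge at the transition state, and partner B has taken up 0.25 e of charge at the transition state. Among the frontier orbitals of the two molecules, the gap from the HOMO of partner A to the LUMO of partner B at B3LYP-D3(BJ)/def2-SVP, 4.2 eV, is smaller than the gap from the HOMO of partner B to the LUMO of partner A at B3LYP-D3(BJ)/def2-SVP, 6.6 eV.

Now the energies. The setting, unless another is named: electronic energy, ωB97M-V/def2-TZVP//B3LYP-D3(BJ)/def2-SVP, the gas phase, with a barrier measured from the separated molecules. Reaching the saddle-point shape has a cost, and the attraction between the partners stands against it: the 26.9 kcal/mol of electronic energy to distort partner A, the 13.0 kcal/mol of electronic energy to distort partner B and the electronic interaction energy of -23.5 kcal/mol between them add up to the barrier of 16.4 kcal/mol in electronic energy above the separated molecules at B3LYP-D3(BJ)/def2-SVP in the gas phase. Across the whole step the calculation gives a reaction energy that comes to -28.5 kcal/mol in electronic energy between the separate, relaxed molecules of the two sides at ωB97M-V/def2-TZVP//B3LYP-D3(BJ)/def2-SVP in the gas phase.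

And how high is the climb at each level? The barrier in electronic energy above the separated molecules in the gas phase, always with the saddle point and the minima on both sides as optimised at B3LYP-D3(BJ)/def2-SVP, comes to 16.4 kcal/mol at B3LYP-D3(BJ)/def2-SVP, 20.8 kcal/mol at M06-2X/6-311+G(d,p), 14.1 kcal/mol at PBE0-D3(BJ)/def2-SVP, 19.3 kcal/mol at ωB97X-D/def2-SVP and 21.6 kcal/mol at ωB97M-V/def2-TZVP. The blind forecast of 24.0 kcal/mol for the barrier in electronic energy above the separated molecules at ωB97M-V/def2-TZVP//B3LYP-D3(BJ)/def2-SVP in the gas phase proved 2.4 kcal/mol too high.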